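Begin at the reactant end of the path and trust only what the drawing shows: `CO[C:5](=O)[CH-:6][N+:7](C)(C)[CH2:3][C:9](Cl)=[CH2:8]>>CO[C:5](=O)[C@H:6]([CH2:8][C:9](Cl)=[CH2:3])[N:7](C)C`. As drawn, from left to right, this step is a [2,3]-sigmatropic rearrangement of an allylic sulfonium or ammonium ylide.

Read the left side atom by atom. C6 bears the formal negative charge and one hydrogen, and it is joined to C5, the carbon of the ester group. N7 bears the formal positive charge and holds C6, C3 and two methyl groups. C3 is a methylene carbon joined to C9, C9 carries the chlorine, and C9 is doubly bonded to the terminal C8. Now the right side. C6 is joined to C8, N7 is a neutral nitrogen with C6 and its two methyl groups, and the formal charges are gone. The chlorine is still on C9, but the double bond of C9 now runs to C3.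

Which bonds must change is plain from the labels. C8-C6 forms and C3-N7 breaks. C9-C3 rises to a double bond, and C8-C9 drops to a single bond.

Positions along a path and energies come from a calculation alone. The level is B3LYP-D3(BJ)/def2-SVP in the gas phase, the energies are given in electronic energy and a barrier is counted from the minimum at the reactant end of the path, unless something else is named. By bond order is meant the Wiberg bond order in the IAO basis, by charge the IAO charge.

Where on the path does the transition state stand? The transition state lies at 15% of the stretch of the path in which the bonds change. What do C8-C6 and C3-N7 look like at that spot? At 15% of the stretch of the path in which the bonds change, the electronic energy at B3LYP-D3(BJ)/def2-SVP in the gas phase is 3.5 kcal/mol above the minimum at the reactant end of the path, with C8-C6 at 2.96 Å (bond order 0.10), C3-N7 at 1.86 Å (0.57). How far have those two bonds come by their orders? The two forming and breaking bonds have made 22% of their change in bond order at the transition state, on average: by that measure (under 40% early, over 60% late) it is early; where it lies on the way, in per cent of the stretch, is another measure.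

And how high is the climb? The climb comes out as a barrier of 3.5 kcal/mol at B3LYP-D3(BJ)/def2-SVP in the gas phase, in electronic energy, above the minimum at the reactant end of the path. Right beside it stands a barrier of 9.8 kcal/mol at ωB97M-V/def2-TZVP//B3LYP-D3(BJ)/def2-SVP in the gas phase, in electronic energy, above the minimum at the reactant end of the path.

Is one bond waiting for the other, or do C3-N7 and C8-C6 move in concert? Along the path C8-C6 lags behind C3-N7. Which of the two is further along at the transition state? At the transition state, C3-N7 is further along than C8-C6. Where does C3-N7 reach half of its change? C3-N7 reaches half of its change at 22% of the stretch of the path in which the bonds change. And C8-C6? C8-C6 reaches half of its change at 67% of that stretch.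

Take C8-C6 once more, near the close of the stretch: how short has it become, and what remains of C3-N7? At 98% of the stretch of the path in which the bonds change, the electronic energy at B3LYP-D3(BJ)/def2-SVP in the gas phase is 28.0 kcal/mol below the minimum at the reactant end of the path, with C8-C6 at 1.64 Å (bond order 0.86), C3-N7 at 2.80 Å (0.02). From the point at 98% of that stretch the energy has 14.3 kcal/mol yet to fall to the minimum at the product end of the path. The step as a whole comes with a -42.3 kcal/mol reaction energy at B3LYP-D3(BJ)/def2-SVP in the gas phase, in electronic energy, between the minima at the two ends of the path.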